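Start with what is drawn around the reacting atoms. The 4-fluorophenyl member is drawn as `Fc1ccc([NH2+:9][BH3-:3])cc1.C[N:6]=[CH2:7]>>Fc1ccc([NH:9][BH2:3])cc1.C[NH:6][CH3:7]`, and the benzyl member as `c1ccc(C[NH2+:9][BH3-:3])cc1.C[N:6]=[CH2:7]>>c1ccc(C[NH:9][BH2:3])cc1.C[NH:6][CH3:7]`. The partner in both is the imine `[CH2:7]=[N:6]C`, with C7 and N6 joined by the double bond. N9 carries H9 and is bonded to B3, and B3 carries H3. Two bonds form, H9-N6 and H3-C7, and two break, H9-N9 and B3-H3. The one change sits right on N9, an atom that gives up H9 in this step. In one member the 4-fluorophenyl ring is bonded straight to N9, and in the other a methylene stands between N9 and the ring of the benzyl group.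

From the structures the forecaster reasoned that a ring bonded straight to N9 would pull electron density away from that nitrogen. It reasoned that H9 would then be much more acidic, and that the proton transfer would be easier. The forecaster expected a weaker nitrogen-boron bond in that reactant and a reactant sitting higher. The forecaster judged that these effects would outweigh a slightly less hydridic boron hydride. The forecaster expected the 4-fluorophenyl member to have the lower barrier, and it guessed a figure for the gap.

The setting, unless another is named: electronic energy, ωB97M-V/def2-TZVP//B3LYP-D3(BJ)/def2-SVP, the gas phase, with a barrier measured from the separated molecules. The blind forecast that the 4-fluorophenyl member would have the lower barrier holds: the barrier in electronic energy above the separated molecules at ωB97M-V/def2-TZVP//B3LYP-D3(BJ)/def2-SVP in the gas phase for the benzyl member, 14.0 kcal/mol, is higher than that for the 4-fluorophenyl member, 9.5 kcal/mol. As to the size of the gap, the blind forecast of 2.5 kcal/mol for the gap by which the 4-fluorophenyl member would lie below the other, both barriers taken in electronic energy above the separated molecules at ωB97M-V/def2-TZVP//B3LYP-D3(BJ)/def2-SVP in the gas phase, came out 2.0 kcal/mol too small, which counts as a hit. In the calculation, the barrier in electronic energy above the separated molecules at ωB97M-V/def2-TZVP//B3LYP-D3(BJ)/def2-SVP in the gas phase of the benzyl member lies 4.5 kcal/mol above that of the 4-fluorophenyl member.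

Now the two transition states, bond by bond. By bond order is meant the Wiberg bond order in the IAO basis, by charge the IAO charge, at B3LYP-D3(BJ)/def2-SVP. The transition state is early in both members. The group sits on N9. The bond to ask about next is H9-N9. In the optimised structures, H9-N9 at the transition state of the benzyl member, 1.24 Å, is shorter than that bond at the transition state of the 4-fluorophenyl member, 1.48 Å. Where H9 is headed, at N6, H9-N6 at the transition state of the benzyl member, 1.35 Å, is longer than that bond at the transition state of the 4-fluorophenyl member, 1.16 Å. For the transfer of H9 inside each member, at the transition state of the 4-fluorophenyl member, H9-N9 and H9-N6 are about equally far along, and at the transition state of the benzyl member, H9-N9 and H9-N6 are about equally far along.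

The other hydrogen starts on boron. At that end, B3-H3 at the transition state of the 4-fluorophenyl member, 1.28 Å, is shorter than that bond at the transition state of the benzyl member, 1.36 Å. The atoms there carry charge as well: the charge on B3 at the transition state of the 4-fluorophenyl member, -0.33 e, is more negative than that at the transition state of the benzyl member, -0.23 e, and the charge on H3 at the transition state of the benzyl member, 0.03 e, is more positive than that at the transition state of the 4-fluorophenyl member, -0.05 e. At the imine nitrogen, the charge on N6 at the transition state of the 4-fluorophenyl member, -0.20 e, is more positive than that at the transition state of the benzyl member, -0.37 e.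

As for the end of the step, the reaction energy in electronic energy between the separate, relaxed molecules of the two sides at ωB97M-V/def2-TZVP//B3LYP-D3(BJ)/def2-SVP in the gas phase for the benzyl member, -28.5 kcal/mol, is higher than that for the 4-fluorophenyl member, -33.1 kcal/mol.

That leaves H3-C7, the new bond at C7. H3-C7 at the transition state of the 4-fluorophenyl member, 2.05 Å, is longer than that bond at the transition state of the benzyl member, 1.50 Å. Between the two hydrogen transfers, H9-N6 is further along than H3-C7 at the transition state of the 4-fluorophenyl member, while at the transition state of the benzyl member, H3-C7 and H9-N6 are about equally far along.

Does the H3-C7 distance at the transition state go along with the barrier in this pair?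

In this pair the lower barrier in electronic energy above the separated molecules at ωB97M-V/def2-TZVP//B3LYP-D3(BJ)/def2-SVP in the gas phase goes with the longer H3-C7 distance at the transition state.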